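`COC(OC)[C:3]#[C:4][CH2:1][N+:7](C)(C)[O-:5]`

The bond to make is C3-O5 and the bond to break is C1-N7, as you can read off `COC(OC)[C:3]#[C:4][CH2:1][N+:7](C)(C)[O-:5]>>COC(OC)[C:3](=[C:4]=[CH2:1])[O:5][N:7](C)C`. As drawn, from left to right, this step is a [2,3] shift of propargylamine N-oxides to O-allenyl hydroxylamines. What else changes in the drawing? C3-C4 is a triple bond on the left and a double bond on the right, and C4-C1, single on the left, rises to a double bond. C3, C4 and C1 end up as the allene of the product.

Now look at what sits around the reacting atoms. N7 carries two methyl groups and O5, and O5 stays on N7 in the product. C1 is a methylene group between N7 and C4. C3 carries a carbon with two methoxy groups. So the oxygen has to reach across to the far end of the triple bond, while the nitrogen lets go of the methylene group. How far apart are these atoms at the transition state?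

You begin with C1-N7 at 1.53 Å at the reactant end of the path. The saddle point shows 2.25 Å for C3-O5 and 2.01 Å for C1-N7 at the transition state. The path closes with C3-O5 at 1.37 Å at the product end of the path.

A word on the yardstick for what comes next: the charges are IAO charges and the bond orders are of Wiberg's kind, in the IAO basis, at B3LYP-D3(BJ)/def2-SVP. How far has each bond come? C3-O5 has covered 21% of the way to its product bond order at the transition state, and C1-N7 has covered 48% of the way to its product bond order. Which of the two is out in front? At the transition state, C3-O5 is less advanced than C1-N7. And where does that place the saddle point on the path? On average the two forming and breaking bonds stand at 34% of their change in bond order at the transition state, with a synchronicity of 0.60 at the transition state. This is an early transition state.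

What happens to the charge on the oxygen as it reaches for its new partner? You start from -0.70 e on O5 at the reactant end of the path, and the saddle point has -0.50 e on O5 at the transition state. The carbon it is reaching goes from -0.05 e on C3 at the reactant end of the path to 0.02 e on C3 at the transition state.

What motion carries the structure across the saddle point? The optimised structure has a single imaginary frequency of 104i cm-1, and of the stretching of the two forming and breaking bonds in the imaginary mode, C3-O5 makes up 80%.

How high is the climb? Energies are given in free energy (harmonic, 1 M) at ωB97M-V/def2-TZVP//B3LYP-D3(BJ)/def2-SVP in the gas phase and a barrier is counted from the reactant at its lowest located minimum, unless something else is named. The calculation gives a 21.2 kcal/mol barrier at ωB97M-V/def2-TZVP//B3LYP-D3(BJ)/def2-SVP in the gas phase, in free energy (harmonic, 1 M), above the reactant at its lowest located minimum. And where does the step end? It closes with a reaction energy of -17.1 kcal/mol at ωB97M-V/def2-TZVP//B3LYP-D3(BJ)/def2-SVP in the gas phase, in free energy (harmonic, 1 M), between the reactant and the product, each at its lowest located minimum.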